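Start with what is drawn. The diene is the furan `Br[c:7]1[cH:6][cH:5]o[cH:9]1`, a five-membered ring with one oxygen. Its bromine sits on C7, next to the reacting carbon C9, and C9 is bonded to the ring oxygen. The other reacting carbon, C5, is also bonded to that oxygen and carries only hydrogen. The alkene is `[CH2:4]=[C:2](C)C#N`. Its C2 bears both a methyl group and a cyano group, while C4 is a plain methylene end.

The product `C[C@:2]1(C#N)[CH2:4][C@H:5]2[CH:6]=[C:7](Br)[C@@H:9]1O2` tells which ends meet. C5-C4 forms and C9-C2 forms, so the substituted alkene carbon is joined to the furan carbon beside the bromine. C6-C7 rises to a double bond, and C4-C2, C5-C6 and C7-C9 drop to single bonds. At the transition state the reacting atoms form a ring of six atoms, and the approach is endo.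

How high is the climb to that saddle point? And how many different numbers can answer that one question?

A convention comes before any number: unless something else is named, an energy here is an electronic energy at ωB97M-V/def2-TZVP on geometries from B3LYP-D3(BJ)/def2-SVP in the gas phase, and a barrier is counted from the separated molecules. For this addition the calculation finds a barrier in electronic energy above the separated molecules at ωB97M-V/def2-TZVP//B3LYP-D3(BJ)/def2-SVP in the gas phase that comes to 21.5 kcal/mol.

That is the bare electronic figure. Zero-point energy is the vibrational energy that a molecule keeps even in its lowest state. With it included, the same saddle point has a barrier in electronic energy with zero-point energy above the separated molecules at ωB97M-V/def2-TZVP//B3LYP-D3(BJ)/def2-SVP in the gas phase that comes to 22.8 kcal/mol. The next kind of energy brings a barrier in enthalpy above the separated molecules at ωB97M-V/def2-TZVP//B3LYP-D3(BJ)/def2-SVP in the gas phase that comes to 22.1 kcal/mol. What does the step to free energy do? Computed for this pair, going from electronic energy to free energy (harmonic, 1 atm) at B3LYP-D3(BJ)/def2-SVP in the gas phase raises the barrier, counted from the separated molecules, by 14.6 kcal/mol. Treating the low modes differently yields a barrier in free energy (low modes after Grimme, 1 atm) above the separated molecules at ωB97M-V/def2-TZVP//B3LYP-D3(BJ)/def2-SVP in the gas phase that comes to 36.6 kcal/mol. With the other standard state, the result is a barrier in free energy (low modes after Grimme, 1 M) above the separated molecules at ωB97M-V/def2-TZVP//B3LYP-D3(BJ)/def2-SVP in the gas phase that comes to 34.7 kcal/mol.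

Now keep the geometries and change only the level of theory. Set side by side, the barrier in electronic energy above the separated molecules in the gas phase, always with the saddle point and the minima on both sides as optimised at B3LYP-D3(BJ)/def2-SVP, comes to 17.3 kcal/mol at B3LYP-D3(BJ)/def2-SVP, 26.1 kcal/mol at B3LYP/6-31G(d), 21.2 kcal/mol at B3LYP-D3(BJ)/def2-TZVP, 16.8 kcal/mol at PBE0-D3(BJ)/def2-TZVP and 21.5 kcal/mol at ωB97M-V/def2-TZVP. Against the geometry's own level, in electronic energy in the gas phase, the change from B3LYP-D3(BJ)/def2-SVP to B3LYP/6-31G(d)//B3LYP-D3(BJ)/def2-SVP raises the barrier, counted from the separated molecules, by 8.8 kcal/mol. With the same functional and the other basis, in electronic energy in the gas phase, the change from B3LYP-D3(BJ)/def2-SVP to B3LYP-D3(BJ)/def2-TZVP//B3LYP-D3(BJ)/def2-SVP raises the barrier, counted from the separated molecules, by 3.9 kcal/mol. For the remaining functional, in electronic energy in the gas phase, the change from B3LYP-D3(BJ)/def2-SVP to PBE0-D3(BJ)/def2-TZVP//B3LYP-D3(BJ)/def2-SVP moves the barrier, counted from the separated molecules, by 0.4 kcal/mol, which counts as about the same.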